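A: What did the forecaster have to go on? Only the drawn step, `N[C@:3]1([OH:4])[NH:1][C:2]1=O>>[H]/[N:1]=[C:3](/N)[C:2](=O)[OH:4]`, the list of bonds that change, and the kind of answer wanted. No length, no energy, no bond order from any calculation.

B: Then read me the structures as drawn.

A: The reactant `N[C@:3]1([OH:4])[NH:1][C:2]1=O` is a three-membered ring of N1, C2 and C3. C2 carries the carbonyl oxygen. C3 carries an amino group and the hydroxyl oxygen O4. In the product `[H]/[N:1]=[C:3](/N)[C:2](=O)[OH:4]` the ring is open. C2-N1 breaks, C3-O4 breaks, and C2-O4 forms, so the hydroxyl group now belongs to a carboxylic acid on C2. C3-N1 rises to a double bond.

B: How did the forecaster reason toward the geometry?

A: The forecaster pictured O4 bridging the two carbons at the saddle point. It expected both carbon-oxygen contacts to be partial, with the breaking one the shorter of the two.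

B: And the position of the saddle point?

A: The forecaster reasoned that an energy release should pull the saddle point toward the reactant side. It also thought that the oxygen would need to be partly transferred, and that this would keep the transition state central.

B: The height?

A: The forecaster argued that an oxygen bridging two carbons while the ring opens should cost energy. It added that no outside acid or base would help, and it expected a barrier that goes with that.

The energies are electronic energies at B3LYP-D3/TZVP in the gas phase, each side as the set optimised it: the energies and the saddle point come from the RGD1 data set, which assigned the saddle point to this reaction with a trained classifier and reports no path followed from it at a DFT level. Ours are the bond orders (Wiberg, IAO basis) and the IAO charges, at B3LYP-D3(BJ)/def2-SVP on the set's geometries. The set lists the step the other way round, so the barrier at the set's level is counted from the set's energies of the saddle point and of the side told here as the reactant.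

B: Begin with the oxygen at the saddle point, where the four reacting atoms form a ring.

A: The optimised saddle point has C3-O4 at 1.96 Å at the transition state. On this breaking bond: the forecast of 1.85 Å for C3-O4 is 0.11 Å shorter than the calculated value and counts as a hit.

B: And the contact to the carbonyl carbon?

A: The same structure shows C2-O4 at 1.87 Å. The forecast of 1.95 Å for C2-O4 is 0.08 Å longer than the calculated value and counts as a hit. Side by side, C3-O4 at the transition state, 1.96 Å, is longer than C2-O4, 1.87 Å. So the guess that the breaking contact would be the shorter of the two does not hold.

B: What of the ring bond?

A: There the calculation finds C2-N1 at 1.50 Å at the transition state, and the bond order of C3-O4 at the transition state, 0.33, is smaller than that of C2-N1, 0.81.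

B: How far has each bond come?

A: In shares of the change in bond order: C3-O4 stands at 69% of its change in bond order at the transition state, and C2-N1 stands at 33% of its change in bond order. For the new bond, C2-O4 stands at 31% of its change in bond order. As an average, the three forming and breaking bonds have made 44% of their change in bond order on average.

B: So where does the saddle point stand?

A: As to its position, the blind forecast that the transition state would be central holds: this is a central transition state.

B: Now the energies. What does the step give overall?

A: Reactant against product, the result is a -44.0 kcal/mol reaction energy. The way back meets a reverse barrier above the product that comes to 86.2 kcal/mol.

B: And forward?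

A: The forward step has a 42.2 kcal/mol barrier above the reactant. Concerning that height, the blind forecast of 33.0 kcal/mol for the barrier lies 9.2 kcal/mol under the calculated value.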